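In `CCC[C:1]1=[C:5](C(F)(F)F)[CH2:3][C:2](=[O:8])[CH2:7]1>>CCC[C:1]([C:5](C(F)(F)F)=[CH2:3])=[CH2:7].[C-:2]#[O+:8]`, the ketone carbon C2 carries O8 and has a methylene group on each side, C3 and C7. The step drawn here, read from left to right, is a cheletropic loss of carbon monoxide from a cyclic ketone to a diene.

The starting molecule, `CCC[C:1]1=[C:5](C(F)(F)F)[CH2:3][C:2](=[O:8])[CH2:7]1`, is a ketone in a five-membered ring, and the ring also holds a double bond between C1 and C5. C1 carries an unbranched propyl group and C5 a trifluoromethyl group, and neither of these two carbons bears a hydrogen as drawn. C3 is bonded to C5 and C7 to C1, placing each methylene group next to one end of the ring double bond.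

The product side holds two molecules. One is the open-chain diene `[CH2:7]=[C:1](CCC)[C:5](=[CH2:3])C(F)(F)F`, in which C3 and C7 are the two methylene ends. The other is carbon monoxide, `[C-:2]#[O+:8]`, drawn with a triple bond between C2 and O8, a formal negative charge on C2 and a formal positive charge on O8.

Two bonds break, C3-C2 and C7-C2. No pair of atoms that is unbonded on the left is bonded on the right. C3-C5 rises to a double bond, C1-C7 rises to a double bond, and C5-C1 drops to a single bond.

Both levels are run on one set of geometries, from B3LYP-D3(BJ)/def2-SVP; reaction energies are differences between the separate, relaxed molecules of the two sides; electronic energies in the gas phase are used throughout. At B3LYP-D3(BJ)/def2-SVP this step's reaction energy is 32.4 kcal/mol; at ωB97M-V/def2-TZVP it is 27.3 kcal/mol; the shift is -5.1 kcal/mol. For this class (454 counted steps), the median shift is -4.6 kcal/mol and eight of ten fall between -6.5 kcal/mol and -3.4 kcal/mol; this step, one of those counted, lies inside that span. With a further step of this class in hand, its reaction energy at B3LYP-D3(BJ)/def2-SVP less 4.6 kcal/mol stands for the one at ωB97M-V/def2-TZVP; the margin is 1.9 kcal/mol (how far the span above reaches from its median); what the margin covers is the shift's spread among the counted steps, not the error of either level. For this step the rule yields 32.4 kcal/mol less 4.6 kcal/mol, that is 27.8 kcal/mol; the value computed at ωB97M-V/def2-TZVP is 27.3 kcal/mol; the difference, 0.5 kcal/mol, is inside the margin.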